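How far does the barrier of this step move between the two calculations, and what do I allow for on a next step of the same class?

Start with the groups at the reacting atoms, in the reaction as drawn: `c1n[cH:6][n:7][n:3][cH:1]1.CCO[C:4]#[CH:5]>>CCO[c:4]1[cH:6]nc[cH:1][cH:5]1.[N:3]#[N:7]`. The triazine is a six-membered ring with three nitrogens, and its reacting carbons C1 and C6 stand opposite each other, each bearing a hydrogen. C1 has N3 as a ring neighbour; C6 lies between N7 and the unlabelled ring nitrogen. The alkyne has its triple bond between C4 and C5: C4 bears the ethoxy group through oxygen, and C5 bears a hydrogen.

The step drawn here, read from left to right, is a Diels-Alder reaction of a triazine or pyridazine with an alkyne in which dinitrogen leaves in the same kinetic step. From the saddle point the path followed at this level leads down to the aromatic ring and dinitrogen and passes the bicyclic adduct's geometry without stopping at a minimum.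

Between the drawn ends, C1-C5 and C6-C4 form, while C1-N3 and N7-C6 break. N3 and N7 stay bonded to each other and depart as dinitrogen. The new six-membered ring is a pyridine, in which C4 bears the ethoxy group and C1, C5 and C6 each bear a hydrogen.

Counted from the separated molecules: electronic energies, gas phase, geometries from B3LYP-D3(BJ)/def2-SVP throughout. The barrier of this step: 26.7 kcal/mol at B3LYP/def2-SVP; 19.5 kcal/mol at B3LYP-D3(BJ)/def2-SVP; the move, -7.2 kcal/mol. Computed alike, 296 steps of its class show a median move of -10.0 kcal/mol; eight of ten moves range from -11.9 kcal/mol to -8.5 kcal/mol: this step lies over the upper end of that span. For a next step computed alike expect the barrier at B3LYP-D3(BJ)/def2-SVP within 1.9 kcal/mol of its barrier at B3LYP/def2-SVP plus the class's median: among the steps counted the allowance covered eight of ten or more. This step's own barriers, 26.7 kcal/mol at B3LYP/def2-SVP and 19.5 kcal/mol at B3LYP-D3(BJ)/def2-SVP, differ by 7.2 kcal/mol; the sum with the median is 16.7 kcal/mol, 2.8 kcal/mol the distance left: outside the allowance. This step is one of the 296 steps counted.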